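How high is the barrier of this step, and how does that number depend on the kind of energy quoted, the level of theory and the medium? The structures as drawn are `C[C@]1(S(C)(=O)=O)C[C@H:3]2[CH:9]=[N:8][C@@H:2]1[N:4]=[N:5]2>>C[C@]1(S(C)(=O)=O)C[CH:3]=[CH:9][N:8]=[CH:2]1.[N:5]#[N:4]`. C2 carries N4 and N8 and stands next to the quaternary carbon that bears the methyl and methylsulfonyl groups. C3 carries N5 and C9 and stands next to a methylene group, which joins the same quaternary carbon. N4 and N5 share a double bond and bridge C2 and C3, while C9 and N8 share the imine double bond. Reading the two sides, C3-N5 and N4-C2 break, N8-C9 drops to a single bond, C3-C9 and C2-N8 rise to double bonds, and N5-N4 rises to a triple bond. As drawn, from left to right, this step is a retro-Diels-Alder loss of dinitrogen from the bicyclic adduct of an azine and an alkene.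

The forecaster reasoned that dinitrogen was a leaving group of exceptional stability. It reasoned that two carbon-nitrogen single bonds were being traded for a third nitrogen-nitrogen bond and a new conjugated carbon-carbon double bond. On that trade the forecaster expected a strongly downhill reaction. For the barrier, the forecaster pictured a roughly synchronous stretching of the two bonds to the bridge. It thought that developing conjugation would stabilise the ring fragment. It judged that the sulfonyl group would change the barrier only marginally.

What follows is electronic energy at ωB97M-V/def2-TZVP on geometries from B3LYP-D3(BJ)/def2-SVP in the gas phase wherever nothing else is named, with each barrier counted from the reactant at its lowest located minimum. The step has a barrier in electronic energy above the reactant at its lowest located minimum at ωB97M-V/def2-TZVP//B3LYP-D3(BJ)/def2-SVP in the gas phase that comes to 9.5 kcal/mol. The blind forecast of 21.0 kcal/mol for the barrier in electronic energy above the reactant at its lowest located minimum at ωB97M-V/def2-TZVP//B3LYP-D3(BJ)/def2-SVP in the gas phase lies 11.5 kcal/mol over the calculated value.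

Now the kinds of energy, beginning from that bare electronic value. Next in the series comes a barrier in electronic energy with zero-point energy above the reactant at its lowest located minimum at ωB97M-V/def2-TZVP//B3LYP-D3(BJ)/def2-SVP in the gas phase that comes to 7.5 kcal/mol. Going from electronic energy to electronic energy with zero-point energy at B3LYP-D3(BJ)/def2-SVP in the gas phase lowers the barrier, counted from the reactant at its lowest located minimum, by 1.9 kcal/mol. Then comes a barrier in enthalpy above the reactant at its lowest located minimum at ωB97M-V/def2-TZVP//B3LYP-D3(BJ)/def2-SVP in the gas phase that comes to 7.8 kcal/mol. Going from electronic energy to enthalpy at B3LYP-D3(BJ)/def2-SVP in the gas phase lowers the barrier, counted from the reactant at its lowest located minimum, by 1.7 kcal/mol.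

The free energy of activation is the difference in Gibbs free energy between the saddle point and the reactant, the quantity that enters a rate expression. The step shows a barrier in free energy (harmonic, 1 atm) above the reactant at its lowest located minimum at ωB97M-V/def2-TZVP//B3LYP-D3(BJ)/def2-SVP in the gas phase that comes to 7.2 kcal/mol. Going from electronic energy to free energy (harmonic, 1 atm) at B3LYP-D3(BJ)/def2-SVP in the gas phase lowers the barrier, counted from the reactant at its lowest located minimum, by 2.2 kcal/mol. The treatment of the low modes gives a barrier in free energy (low modes after Grimme, 1 atm) above the reactant at its lowest located minimum at ωB97M-V/def2-TZVP//B3LYP-D3(BJ)/def2-SVP in the gas phase that comes to 7.2 kcal/mol. The standard state gives a barrier in free energy (harmonic, 1 M) above the reactant at its lowest located minimum at ωB97M-V/def2-TZVP//B3LYP-D3(BJ)/def2-SVP in the gas phase that comes to 7.2 kcal/mol. With both options the step has a barrier in free energy (low modes after Grimme, 1 M) above the reactant at its lowest located minimum at ωB97M-V/def2-TZVP//B3LYP-D3(BJ)/def2-SVP in the gas phase that comes to 7.2 kcal/mol.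

The same geometries then serve for other functionals: the barrier in electronic energy above the reactant at its lowest located minimum in the gas phase, always with the saddle point and the minima on both sides as optimised at B3LYP-D3(BJ)/def2-SVP, comes to 6.9 kcal/mol at B3LYP-D3(BJ)/def2-SVP, 8.1 kcal/mol at M06-2X/def2-TZVP, 8.7 kcal/mol at PBE0-D3(BJ)/def2-TZVP and 9.5 kcal/mol at ωB97M-V/def2-TZVP. Going from B3LYP-D3(BJ)/def2-SVP to M06-2X/def2-TZVP//B3LYP-D3(BJ)/def2-SVP, in electronic energy in the gas phase, raises the barrier, counted from the reactant at its lowest located minimum, by 1.2 kcal/mol, and going from B3LYP-D3(BJ)/def2-SVP to PBE0-D3(BJ)/def2-TZVP//B3LYP-D3(BJ)/def2-SVP, in electronic energy in the gas phase, raises the barrier, counted from the reactant at its lowest located minimum, by 1.8 kcal/mol.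

Solvent comes at the end of the series. Going from the gas phase to a conductor-like polarizable continuum model of acetonitrile at B3LYP-D3(BJ)/def2-SVP, in electronic energy, raises the barrier, counted from the reactant at its lowest located minimum, by 1.4 kcal/mol, and going from the gas phase to the SMD (solvation model based on density) continuum model of acetonitrile at B3LYP-D3(BJ)/def2-SVP, in electronic energy, raises the barrier, counted from the reactant at its lowest located minimum, by 1.8 kcal/mol. Going from the gas phase to a conductor-like polarizable continuum model of toluene at B3LYP-D3(BJ)/def2-SVP, in electronic energy, moves the barrier, counted from the reactant at its lowest located minimum, by 0.9 kcal/mol, which counts as about the same, and going from the gas phase to the SMD (solvation model based on density) continuum model of toluene at B3LYP-D3(BJ)/def2-SVP, in electronic energy, moves the barrier, counted from the reactant at its lowest located minimum, by 1.0 kcal/mol, which counts as about the same.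

The step leads on to its products. The path has a reaction energy in electronic energy between the minima at the two ends of the path at ωB97M-V/def2-TZVP//B3LYP-D3(BJ)/def2-SVP in the gas phase that comes to -37.7 kcal/mol. It also has a reaction energy in electronic energy between the minima at the two ends of the path at B3LYP-D3(BJ)/def2-SVP in the gas phase that comes to -36.3 kcal/mol. The products show a reaction energy in electronic energy between the separate, relaxed molecules of the two sides at ωB97M-V/def2-TZVP//B3LYP-D3(BJ)/def2-SVP in the gas phase that comes to -35.7 kcal/mol. The blind forecast of -47.0 kcal/mol for the reaction energy in electronic energy between the separate, relaxed molecules of the two sides at ωB97M-V/def2-TZVP//B3LYP-D3(BJ)/def2-SVP in the gas phase lies 11.3 kcal/mol under the calculated value.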